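Two carbon groups sit on the ring in this reaction, a methyl group and a dimethoxymethyl group: `COC(OC)[C:4]1=[CH:9][C@@H:1](C)[N:3]=[N:7][CH2:5]1>>COC(OC)[C:4](/[CH:9]=[CH:1]/C)=[CH2:5].[N:3]#[N:7]`. As drawn, from left to right, this step is a retro-Diels-Alder loss of dinitrogen from a 3,6-dihydropyridazine to a diene.

Which atoms make up the ring of the reactant? It has six members: C1, N3, N7, C5, C4 and C9, joined in that sequence, with C1-C9 closing the ring.

What does each ring atom bear? C1 is a stereocentre, with the methyl group and one hydrogen beside its bonds to N3 and C9. N3 and N7 are joined by a double bond and bear no further group. C5 is a methylene carbon between N7 and C4. C4 bears the dimethoxymethyl group and is joined to C9 by the ring's carbon-carbon double bond. C9 bears one hydrogen.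

How do the two ends of the nitrogen unit differ? Each nitrogen is bonded to a saturated carbon that stands next to an alkene carbon: N3 to C1, with C9 beside it, and N7 to C5, with C4 beside it. The methyl group stands directly on C1. The dimethoxymethyl group stands on C4, one atom away from C5, and C5 itself carries only hydrogens.

Which bonds change? C1-N3 breaks and C5-N7 breaks, and the ring opens. N7-N3 rises to a triple bond. C1-C9 rises to a double bond, C4-C5 rises to a double bond, and C9-C4 drops to a single bond.

What is new in the products? The open-chain diene `[CH2:5]=[C:4](/[CH:9]=[CH:1]/C)C(OC)OC` has two double bonds joined through C9-C4. C5 is now a terminal methylene on C4, and C1, its stereocentre gone, bears the methyl group and one hydrogen on a trans double bond. N3 and N7 now bear only each other, as the dinitrogen molecule `N#N`.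

Counted from the reactant at its lowest located minimum; in this class one molecule passes through the saddle point; all at B3LYP-D3(BJ)/def2-SVP, geometries and harmonic frequencies too, as an ideal gas at 298.15 K and 1 atm. From electronic to Gibbs free energy a barrier adds three changes: zero-point energy, thermal enthalpy, and entropy times minus the temperature. 8.4 kcal/mol in electronic energy, 7.0 kcal/mol in free energy: a correction of -1.4 kcal/mol. The entropy term alone comes to -0.1 kcal/mol: a single molecule keeps its translation and nearly all its rotation on the way to the saddle point. 337 reactions of the class are counted: their median correction is -1.9 kcal/mol, and four of five run from -2.3 kcal/mol to -1.3 kcal/mol; here it lies inside that range. What to try on a further reaction of the class: take off 1.9 kcal/mol, allow a margin of 0.6 kcal/mol; at least four cases in five stayed inside that. For this reaction the median correction gives 6.5 kcal/mol, the computed barrier 7.0 kcal/mol: a gap of 0.5 kcal/mol, inside the margin.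

How often such an estimate holds was counted on some computed cases of the class; for further cases it may hold less often.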